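`CC(=O)[N-:7][N+:1](C)=[CH2:2].COB(OC)[C:8]#[CH:9]>>COB(OC)[C:8]1=[CH:9][CH2:2][N:1](C)[N:7]1C(C)=O`

`CC(=O)[N-:7][N+:1](C)=[CH2:2].Fc1ccc([C:8]#[CH:9])cc1>>CC(=O)[N:7]1[N:1](C)[CH2:2][CH:9]=[C:8]1c1ccc(F)cc1`

Taken from left to right as drawn, the one reaction is a 1,3-dipolar cycloaddition of an azomethine imine to an alkyne and so is the other.

The dimethoxyboryl member and the 4-fluorophenyl member share one left-hand molecule, the azomethine imine. In it, C2 is a methylene carbon joined by a double bond to N1, N1 carries a methyl group and a formal positive charge, and N7, bonded to N1, carries an acetyl group and a formal negative charge. The other molecule on the left is in each case an alkyne with a triple bond between C8 and C9, and C9 carries a hydrogen. The right-hand side of each reaction is one neutral molecule with a five-membered ring. That ring runs N1, N7, C8, C9, C2 and back to N1. In both members C2-C9 forms and N7-C8 forms. C2-N1 drops to a single bond. C9-C8 is a triple bond on the left-hand side and a double bond on the right-hand side. No bond is gone outright. The formal charges on N1 and N7 are absent on the right-hand side. The changed group is the one on C8, an atom whose bonds change, and it sits there on both sides of each reaction. In the dimethoxyboryl member, C8 is bonded to a boron atom bearing two methoxy groups. In the 4-fluorophenyl member, C8 is bonded to one carbon of a benzene ring. The fluorine of that group is further off, at the para position of the ring.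

The reaction energies compared are electronic ones, for the gas phase; the four numbers rest on the structures optimised at B3LYP-D3(BJ)/def2-SVP; either member's reaction energy is a difference between the separate, relaxed molecules of the two sides: right-hand side less left-hand side; reaction energies are ranked with their signs, the more negative being the lower, and not ranked at 1.0 kcal/mol or less apart.

For the reaction energy at B3LYP-D3(BJ)/def2-SVP the calculation returns -62.7 kcal/mol for the dimethoxyboryl member and -62.6 kcal/mol for the 4-fluorophenyl member, 0.1 kcal/mol from each other: no lower member is named.

Taken at ωB97M-V/def2-TZVP, the reaction energy is -60.7 kcal/mol in the dimethoxyboryl member's case and -61.9 kcal/mol in the 4-fluorophenyl member's: a difference of 1.2 kcal/mol, and the 4-fluorophenyl member lies lower.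

The difference, the 4-fluorophenyl member's reaction energy less the dimethoxyboryl member's, is what a formal exchange would cost or give: the 4-fluorophenyl member's reaction forwards together with the dimethoxyboryl member's backwards.

From B3LYP-D3(BJ)/def2-SVP to ωB97M-V/def2-TZVP, +2.0 kcal/mol is the shift of the dimethoxyboryl member's reaction energy and +0.7 kcal/mol that of the 4-fluorophenyl member's; the difference reads +0.1 kcal/mol at B3LYP-D3(BJ)/def2-SVP and -1.2 kcal/mol at ωB97M-V/def2-TZVP and so changes by 1.3 kcal/mol.

From 92 reactions of this class 79 pairs were formed and counted: 0.5 kcal/mol is the median size of a difference's change, 1.5 kcal/mol that of a reaction energy's shift; in eight pairs out of ten the change is 1.0 kcal/mol or less; for the 55 pairs that can be ranked at B3LYP-D3(BJ)/def2-SVP, the ranking at ωB97M-V/def2-TZVP is the same in 55, reversed in none and too close to call in none; this pair was itself counted.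

If the pair is a new one of this class, the difference at B3LYP-D3(BJ)/def2-SVP serves as the estimate at ωB97M-V/def2-TZVP, to within 1.0 kcal/mol eight times out of ten; of the 55 ranked pairs the ranking survives in 55; for a single reaction energy the median shift is 1.5 kcal/mol, two times the difference's 0.5 kcal/mol or more; the accuracy of either level is not what these counts test.

The rule, applied to this pair, misses by 1.3 kcal/mol, outside the 1.0 kcal/mol allowed; the call is too close at B3LYP-D3(BJ)/def2-SVP; at ωB97M-V/def2-TZVP the lower reaction energy belongs to the 4-fluorophenyl member.

How often such an estimate holds was counted on some computed cases of the class; for further cases it may hold less often.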